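On seeing the structures, the forecaster thought of an addition through a small ring, in which an N-H bond is laid across a triple bond. The drawn reaction is `[H]/N=C\C=[N:7]\[H].[N:3]#[N:6]>>[H]\N=C/C=[N:7]\[N:3]=[N:6]/[H]`. As drawn, N7-H7 breaks, while N6-H7 forms and N3-N7 forms, and the reacting atoms N7, H7, N6 and N3 close a ring of four atoms at the saddle point. Partner A is `[H]/N=C\C=[N:7]\[H]`, which bears H7 and N7, and partner B is `[N:3]#[N:6]`, which bears N3 and N6.

The forecaster judged the triple-bonded molecule to be a very poor reaction partner. It reasoned that its bond was short, strong and nonpolar, and that no dipole would assist the approach. The forecaster argued that the cramped ring geometry would align the bonds badly with the pi system being opened. The forecaster assumed that the lone pair on N7 would be only weakly nucleophilic, and that the second imine group would offer scant help. The exchange of bonds should, in the forecaster's view, cost much energy overall. From that the forecaster inferred that the barrier would be very high and that the transition state would come late. The forecaster pictured the new nitrogen-nitrogen contact as close to a single bond at that point. It thought that the new bond to hydrogen would be somewhat stretched beyond its usual length.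

The geometry of the saddle point comes first. The optimised structure is characterised by a single imaginary frequency of 651i cm-1. In it the transferred hydrogen stands close to its new nitrogen, with N6-H7 measuring 1.14 Å at the transition state, against N6-H7 measuring 1.05 Å at the product end of the path. On this distance, the blind forecast of 1.25 Å for N6-H7 at the transition state was 0.11 Å too long, which counts as a hit. The bond that H7 is leaving shows N7-H7 measuring 1.68 Å, to be set beside N7-H7 measuring 1.02 Å at the reactant end of the path. The contact between the two heavy atoms is a different matter: the calculation finds N3-N7 measuring 2.03 Å at the transition state, and the finished bond appears as N3-N7 measuring 1.41 Å at the product end of the path. The blind forecast of 1.60 Å for N3-N7 at the transition state was 0.43 Å too short.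

How far each bond has come can also be read from the electronic structure; here charges are IAO charges and bond orders are Wiberg bond orders in the IAO basis, at B3LYP-D3(BJ)/def2-SVP. By this count N6-H7 has made 74% of its change in bond order at the transition state, and N7-H7 has made 75% of its change in bond order. For the nitrogen-nitrogen contact, N3-N7 has made 53% of its change in bond order. The bond within partner B retains an N3-N6 bond order of 2.37. In summary of these three, on average the three forming and breaking bonds stand at 67% of their change in bond order. As to where the saddle point lies along the path, the blind forecast that the transition state would be late holds: this is a late transition state.

The energies remain, and a convention is needed for them: unless something else is named, an energy here is an electronic energy at M06-2X/def2-TZVP on geometries from B3LYP-D3(BJ)/def2-SVP in the gas phase, and a barrier is counted from the complex of the two partners. The two minima joined by the path are separated by a reaction energy of 66.8 kcal/mol in electronic energy between the minima at the two ends of the path at M06-2X/def2-TZVP//B3LYP-D3(BJ)/def2-SVP in the gas phase. The dependence on the functional is documented as well: keeping the structures of the saddle point and of the minima on both sides as B3LYP-D3(BJ)/def2-SVP gave them, the barrier in electronic energy above the complex of the two partners in the gas phase is 83.8 kcal/mol at B3LYP-D3(BJ)/def2-SVP, 95.1 kcal/mol at ωB97M-V/def2-TZVP and 96.4 kcal/mol at M06-2X/def2-TZVP. Concerning that final value, the blind forecast of 70.0 kcal/mol for the barrier in electronic energy above the complex of the two partners at M06-2X/def2-TZVP//B3LYP-D3(BJ)/def2-SVP in the gas phase was 26.4 kcal/mol too low.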